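`[CH:8]#[N+:5][S-:1].C[C:9](C)=[CH:4]c1cccc(Cl)c1>>C[C:9]1(C)[CH:8]=[N:5][S:1][C@H:4]1c1cccc(Cl)c1`

`[CH:8]#[N+:5][S-:1].C[C:9](C)=[CH:4]c1c(F)c(F)c(F)c(F)c1F>>C[C:9]1(C)[CH:8]=[N:5][S:1][C@@H:4]1c1c(F)c(F)c(F)c(F)c1F`

Taken from left to right as drawn, each of the two reactions is a 1,3-dipolar cycloaddition of a nitrile sulfide to an alkene.

The 3-chlorophenyl member and the pentafluorophenyl member share one left-hand molecule, the nitrile sulfide, a chain of three atoms in which C8 carries a hydrogen and a triple bond to N5, and N5 is bonded to S1; N5 bears the formal positive charge and S1 the formal negative one. The other left-hand molecule of each member is an alkene: C9 carries two methyl groups and a double bond to C4, and C4 carries a hydrogen and an aryl group. On the right-hand side of each member stands one neutral molecule, a five-membered ring of C9, C8, N5, S1 and C4. Two bonds are new there: C8-C9 forms between the carbon end of the nitrile sulfide and the alkene carbon with the two methyl groups, and S1-C4 forms between the sulfur end and the alkene carbon with the aryl group. C8-N5 drops from a triple to a double bond, and C9-C4 drops to a single bond. No connection of the left-hand side is gone. The one changed group is the aryl group: a phenyl ring with one chlorine at a meta position in the 3-chlorophenyl member, and a phenyl ring with fluorine on all five free positions in the pentafluorophenyl member. On both sides of each reaction this group sits directly on C4, an atom whose bonds change.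

The same structures, those optimised at B3LYP-D3(BJ)/def2-SVP, are used at both levels; reaction energies are ranked with their signs, the more negative being the lower, and not ranked at 1.0 kcal/mol or less apart; only the level changes; the reaction energies stay electronic and in the gas phase; right-hand side less left-hand side, taken between the separate, relaxed molecules of the two sides: that is either member's reaction energy. At B3LYP/def2-SVP the 3-chlorophenyl member shows a reaction energy of -33.0 kcal/mol, the pentafluorophenyl member one of -32.0 kcal/mol, 1.0 kcal/mol from each other: no lower member is named. Taken at B3LYP-D3(BJ)/def2-SVP, the reaction energy is -43.2 kcal/mol in the 3-chlorophenyl member's case and -42.0 kcal/mol in the pentafluorophenyl member's, so that the 3-chlorophenyl member lies 1.2 kcal/mol lower. Run the pentafluorophenyl member's reaction forwards and the 3-chlorophenyl member's backwards, on paper: the energy of that exchange is the pentafluorophenyl member's reaction energy less the 3-chlorophenyl member's. From B3LYP/def2-SVP to B3LYP-D3(BJ)/def2-SVP, -10.2 kcal/mol is the shift of the 3-chlorophenyl member's reaction energy and -10.0 kcal/mol that of the pentafluorophenyl member's; that takes the difference from +1.0 kcal/mol to +1.2 kcal/mol: a change of 0.2 kcal/mol. In this class, where 1,131 pairs of 621 reactions are counted, by size, reaction energies shift by 10.1 kcal/mol in the median and differences change by 0.9 kcal/mol; eight in ten differences change by no more than 1.9 kcal/mol; a lower member can be named at B3LYP/def2-SVP in 879 pairs: at B3LYP-D3(BJ)/def2-SVP the same member is lower in 792, the other in 6, and the call is too close in 81; the pairs counted for the class include this pair. For a pair of the class that was not counted, no correction is applied: the difference at B3LYP/def2-SVP is taken over at B3LYP-D3(BJ)/def2-SVP, and eight times out of ten that misses by 1.9 kcal/mol or less; of the 879 ranked pairs the ranking survives in 792; single reaction energies are shifted at least twice as much, 10.1 kcal/mol against 0.9 kcal/mol in the median; the accuracy of either level is not what these counts test. Carried over unchanged, this pair's difference would be off by 0.2 kcal/mol, within the 1.9 kcal/mol allowed; the call is too close at B3LYP/def2-SVP; at B3LYP-D3(BJ)/def2-SVP the lower reaction energy belongs to the 3-chlorophenyl member.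

How often such an estimate holds was counted on some computed cases of the class; for further cases it may hold less often.

With the geometries unchanged, a better level, ωB97M-V/def2-TZVP, gives reaction energies of -51.2 kcal/mol for the 3-chlorophenyl member and -49.0 kcal/mol for the pentafluorophenyl member.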